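Which bonds have to be made here, and which ones give up order? You can read them off the labels in `C[C:3](C)=[C:5]=O.CO[C:8]#[C:1]C>>CO[C:8]1=[C:1](C)[C:3](C)(C)[C:5]1=O`. The step drawn here, read from left to right, is a [2+2] cycloaddition of a ketene with an alkyne to a cyclobutenone. Take the changes one at a time. C3-C1 forms, and C5-C8 forms: two new carbon-carbon single bonds. C3-C5 drops to a single bond, and C8-C1 drops from a triple to a double bond. Does anything break outright? Nothing does: no atom leaves, and the product holds every atom of both molecules.

What are you starting from? The ketene `C[C:3](C)=[C:5]=O` is a short chain: C3 is doubly bonded to C5, and C5 is doubly bonded to oxygen. C3 carries two methyl groups and no hydrogen, while C5 carries nothing beyond C3 and its oxygen. The alkyne `C[C:1]#[C:8]OC` has its triple bond between C8 and C1. C8 bears a methoxy group, attached through its oxygen, and C1 bears a methyl group.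

Which ends meet, then? Read the labels and you see that C3, with its two methyl groups, joins C1, the methyl-bearing alkyne carbon. C5, the carbon with the oxygen, joins C8, the methoxy-bearing alkyne carbon.

What is new in `CO[C:8]1=[C:1](C)[C:3](C)(C)[C:5]1=O`? It has a four-membered carbon ring, running C8, C1, C3, C5 and back to C8. The ring has its one carbon-carbon double bond between C8 and C1, and C5 is now a ring carbonyl carbon.

The geometries come from B3LYP-D3(BJ)/def2-SVP; the barriers, electronic energies in the gas phase, count from the separated molecules. Between B3LYP-D3(BJ)/def2-SVP and ωB97M-V/def2-TZVP this step's barrier moves by +5.8 kcal/mol: from 14.6 kcal/mol to 20.4 kcal/mol. In its class, 70 steps computed alike, the same change comes to +6.7 kcal/mol in the median and to between +5.8 kcal/mol and +8.1 kcal/mol in eight of ten: this step lies at the lower edge of that span. A next step of this class computed alike: its barrier at B3LYP-D3(BJ)/def2-SVP plus the class's median, give or take 1.4 kcal/mol, is what to expect at ωB97M-V/def2-TZVP: it held in eight of ten or more of these steps. For this step the sum is 21.3 kcal/mol and the barrier at ωB97M-V/def2-TZVP 20.4 kcal/mol: 0.9 kcal/mol apart, within the allowance; taken as it is, the barrier at B3LYP-D3(BJ)/def2-SVP misses that at ωB97M-V/def2-TZVP by 5.8 kcal/mol; this step is one of the 70 steps counted.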